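`COc1cccc(C[S@@H+:8][Si-:4](C)C)c1`

Start with the two atoms that matter. S8 carries H8, a formal plus charge and a methylene that links it to a benzene ring with a methoxy group in the meta position. Si4 is bonded to S8, carries two methyl groups and a formal minus charge, and has no hydrogen of its own. The reaction as drawn is `COc1cccc(C[S@@H+:8][Si-:4](C)C)c1>>COc1cccc(C[S:8][SiH:4](C)C)c1`. The step drawn here, read from left to right, is a shift of a hydrogen from sulfur to silicon in the Lewis adduct of a silylene with a single thiol molecule, the second half of the insertion into the S-H bond, computed in the gas phase. Reading the two sides, S8-H8 breaks and Si4-H8 forms in the same step. Both formal charges are gone on the right, where silicon holds the hydrogen and its two methyl groups. The hydrogen travels between two atoms that are already neighbours.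

Anyone planning to use this adduct has some plain questions. How high is the climb for that hydrogen? From which point is it counted? How far does the figure move when the method changes on the same structures? What does a solvent do to it?

The terms come before any figure: energies are given in electronic energy at ωB97M-V/def2-TZVP//B3LYP-D3(BJ)/def2-SVP in the gas phase and a barrier is counted from the reactant at its lowest located minimum, unless something else is named. On those terms this step has to clear a 14.2 kcal/mol barrier at ωB97M-V/def2-TZVP//B3LYP-D3(BJ)/def2-SVP in the gas phase, in electronic energy, above the reactant at its lowest located minimum.

Now the starting point. The same saddle point has a second figure beside the first. The calculation shows a 14.2 kcal/mol barrier at ωB97M-V/def2-TZVP//B3LYP-D3(BJ)/def2-SVP in the gas phase, in electronic energy, above the minimum at the reactant end of the path.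

Next comes the method. The structures stay put, and the energy calculation on them is what changes. Keeping the structures of the saddle point and of the minima on both sides as B3LYP-D3(BJ)/def2-SVP gave them, the barrier in electronic energy above the reactant at its lowest located minimum in the gas phase is 9.9 kcal/mol at B3LYP-D3(BJ)/def2-SVP, 11.0 kcal/mol at B3LYP-D3(BJ)/6-31G(d), 13.1 kcal/mol at M06-2X/6-311+G(d,p), 10.0 kcal/mol at PBE0-D3(BJ)/def2-TZVP and 14.2 kcal/mol at ωB97M-V/def2-TZVP. Each alternative can also be read against the method that produced the structures. Taking the first alternative, in electronic energy in the gas phase, the change from B3LYP-D3(BJ)/def2-SVP to B3LYP-D3(BJ)/6-31G(d)//B3LYP-D3(BJ)/def2-SVP raises the barrier, counted from the reactant at its lowest located minimum, by 1.1 kcal/mol. Next in line, in electronic energy in the gas phase, the change from B3LYP-D3(BJ)/def2-SVP to M06-2X/6-311+G(d,p)//B3LYP-D3(BJ)/def2-SVP raises the barrier, counted from the reactant at its lowest located minimum, by 3.2 kcal/mol. For the third alternative, in electronic energy in the gas phase, the change from B3LYP-D3(BJ)/def2-SVP to PBE0-D3(BJ)/def2-TZVP//B3LYP-D3(BJ)/def2-SVP moves the barrier, counted from the reactant at its lowest located minimum, by 0.1 kcal/mol: the two values count as about the same.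

Last comes the surroundings, with two solvents, each treated by two continuum models. Starting with one solvent, at B3LYP-D3(BJ)/def2-SVP, in electronic energy, a conductor-like polarizable continuum model of toluene in place of the gas phase raises the barrier, counted from the reactant at its lowest located minimum, by 1.8 kcal/mol. With the other model of that solvent, at B3LYP-D3(BJ)/def2-SVP, in electronic energy, the SMD (solvation model based on density) continuum model of toluene in place of the gas phase raises the barrier, counted from the reactant at its lowest located minimum, by 1.1 kcal/mol. Moving to the second solvent, at B3LYP-D3(BJ)/def2-SVP, in electronic energy, a conductor-like polarizable continuum model of acetonitrile in place of the gas phase raises the barrier, counted from the reactant at its lowest located minimum, by 3.4 kcal/mol. Its other model completes the set: at B3LYP-D3(BJ)/def2-SVP, in electronic energy, the SMD (solvation model based on density) continuum model of acetonitrile in place of the gas phase raises the barrier, counted from the reactant at its lowest located minimum, by 3.0 kcal/mol.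

Where does the step lead? The step ends with a -56.7 kcal/mol reaction energy at ωB97M-V/def2-TZVP//B3LYP-D3(BJ)/def2-SVP in the gas phase, in electronic energy, between the minima at the two ends of the path. Its path shows a -54.4 kcal/mol reaction energy at B3LYP-D3(BJ)/def2-SVP in the gas phase, in electronic energy, between the minima at the two ends of the path.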